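Question: for `[H]/N=[C:8](\[CH:4]=C)[C:6](O)=[C:1](N)N>>C=[CH:4][C:1](N)(N)[C:6](O)=[C:8]=N`, how high is the barrier, how long are the two changing bonds at the saddle point, and where does the transition state stand between the two sides?

The forecaster could see the drawn structures, the list of bonds that change, the level and the medium. It could see no number of the calculation. The reactant is `[H]/N=[C:8](\[CH:4]=C)[C:6](O)=[C:1](N)N`, the product `C=[CH:4][C:1](N)(N)[C:6](O)=[C:8]=N`. As drawn, C8 in the reactant carries the imine nitrogen and the vinyl carbon C4, C6 carries the hydroxyl group, and C1 carries two amino groups. C1-C4 forms and C8-C4 breaks. In the product C1 bears four single bonds, and C8 is doubly bonded both to C6 and to nitrogen. The reacting atoms C1, C6, C8 and C4 make up a ring of four atoms at the transition state.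

The forecaster reasoned that a thermal shift of a carbon group across three backbone atoms is intrinsically difficult, since the migrating atom would have to bridge both termini at once with a single orbital. It mistakenly thought that the two amino groups would make C1 nucleophilic, when in fact they make the far alkene carbon C6 nucleophilic, and on that premise it expected them to help bond formation to C4. It reasoned that the imine nitrogen could take up the electrons left at C8, so that the barrier should be relieved somewhat by polarisation. The forecaster concluded that the bridged arrangement would nevertheless keep the barrier high. The forecaster pictured C4 poised between C8 and C1, and it expected both changing bonds to be stretched, the breaking one beyond the forming one. The forecaster judged that the transition state would be central.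

Now the calculation, geometry to begin with. The saddle point shows lengths of 1.96 Å for C1-C4 and 1.81 Å for C8-C4 at the transition state. For the electronic side a convention is needed: the bond orders are of Wiberg's kind, in the IAO basis and the charges are IAO charges, at B3LYP-D3(BJ)/def2-SVP on the data set's geometries. The forming bond appears as C1-C4 with a bond order of 0.46 at the transition state, the breaking bond as C8-C4 with a bond order of 0.57. The two backbone bonds appear as C6-C8 with a bond order of 1.47 and C6-C1 with a bond order of 1.05. On the shares of change: C1-C4 stands at 47% of its change in bond order, and C8-C4 stands at 43% of its change in bond order. The calculation puts C4 with a charge of -0.20 e, beside C1 with a charge of 0.27 e.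

The energies need their convention too: unless something else is named, an energy here is an electronic energy at B3LYP-D3/TZVP in the gas phase, and a barrier is counted from the reactant as the data set optimised it on its own. The saddle point and the energies, at B3LYP-D3/TZVP, come from the RGD1 data set, which assigned the saddle point to this reaction with a trained classifier and reports no path followed from it at a DFT level; ours, on the data set's geometries, are the bond orders and charges, at B3LYP-D3(BJ)/def2-SVP. The calculation gives a barrier of 86.9 kcal/mol in electronic energy at B3LYP-D3/TZVP in the gas phase (above the reactant as the data set optimised it on its own). Between the two sides it gives a 34.6 kcal/mol reaction energy in electronic energy at B3LYP-D3/TZVP in the gas phase (between the molecules of the two sides, each as the data set optimised it on its own). For the way back it gives a reverse barrier of 52.2 kcal/mol in electronic energy at B3LYP-D3/TZVP in the gas phase (above the product as the data set optimised it on its own).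

The verdicts, item by item. On the barrier: the blind forecast of 55.0 kcal/mol for the barrier in electronic energy at B3LYP-D3/TZVP in the gas phase (above the reactant as the data set optimised it on its own) was 31.9 kcal/mol too low. On the forming bond: the blind forecast of 2.12 Å for C1-C4 at the transition state was 0.16 Å too long. On the breaking bond: the forecast of 2.20 Å for C8-C4 was 0.39 Å too long. On the position of the transition state: the blind forecast that the transition state would be central holds: the transition state is central.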